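In `COC(=O)Oc1cc(C)[c:9]([N:3]=[N+:8]=[N-:1])[n:7]c1>>COC(=O)Oc1cc(C)[c:9]2[n:7](c1)[n:1][n:8][n:3]2`, the azide chain of N3, N8 and N1 stands on C9 of a pyridine ring, bonded through N3. One ring neighbour of C9 is the ring nitrogen N7; the other ring neighbour carries a methyl group. A methyl carbonate group sits on the ring carbon next but one to N7, on the side opposite C9. As drawn, N1 at the end of the chain bears a formal negative charge and N8 a formal positive charge. The bond that forms is N7-N1, which joins the end of the chain to the ring nitrogen. The product carries a five-membered ring fused to the six-membered ring.

The step drawn here, read from left to right, is an azide-tetrazole ring closure.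

How high is the barrier to this closure, and is that height a single number? What becomes of it when the kind of energy changes, and what when the level changes on the same structures?

For the energies that follow, unless something else is named, barriers are counted from the reactant at its lowest located minimum and given in electronic energy, in the gas phase, at ωB97M-V/def2-TZVP//B3LYP-D3(BJ)/def2-SVP. On that basis, the closure of N7-N1 has a 20.4 kcal/mol barrier in electronic energy above the reactant at its lowest located minimum at ωB97M-V/def2-TZVP//B3LYP-D3(BJ)/def2-SVP in the gas phase. The other kinds of energy then come one after another, starting from this bare electronic energy.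

Zero-point energy is the vibrational energy that a molecule keeps even in its lowest vibrational state. With this term included, the closure shows a 19.9 kcal/mol barrier in electronic energy with zero-point energy above the reactant at its lowest located minimum at ωB97M-V/def2-TZVP//B3LYP-D3(BJ)/def2-SVP in the gas phase. At B3LYP-D3(BJ)/def2-SVP in the gas phase, electronic energy with zero-point energy in place of electronic energy moves the barrier, counted from the reactant at its lowest located minimum, by 0.5 kcal/mol: the two values count as about the same.

Passing to enthalpy, the closure shows a 19.3 kcal/mol barrier in enthalpy above the reactant at its lowest located minimum at ωB97M-V/def2-TZVP//B3LYP-D3(BJ)/def2-SVP in the gas phase. At B3LYP-D3(BJ)/def2-SVP in the gas phase, enthalpy in place of electronic energy lowers the barrier, counted from the reactant at its lowest located minimum, by 1.1 kcal/mol.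

For free energy, the step has a 20.4 kcal/mol barrier in free energy (harmonic, 1 atm) above the reactant at its lowest located minimum at ωB97M-V/def2-TZVP//B3LYP-D3(BJ)/def2-SVP in the gas phase. At B3LYP-D3(BJ)/def2-SVP in the gas phase, free energy (harmonic, 1 atm) in place of electronic energy moves the barrier, counted from the reactant at its lowest located minimum, by 0.0 kcal/mol: the two values count as about the same. The other standard state gives a 20.4 kcal/mol barrier in free energy (harmonic, 1 M) above the reactant at its lowest located minimum at ωB97M-V/def2-TZVP//B3LYP-D3(BJ)/def2-SVP in the gas phase. The low modes then receive their own treatment, which gives a 20.3 kcal/mol barrier in free energy (low modes after Grimme, 1 atm) above the reactant at its lowest located minimum at ωB97M-V/def2-TZVP//B3LYP-D3(BJ)/def2-SVP in the gas phase. Its counterpart at the other standard state is a 20.3 kcal/mol barrier in free energy (low modes after Grimme, 1 M) above the reactant at its lowest located minimum at ωB97M-V/def2-TZVP//B3LYP-D3(BJ)/def2-SVP in the gas phase.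

What remains is the level of theory. Level after level on the same structures (the saddle point and the minima on both sides, from B3LYP-D3(BJ)/def2-SVP), the barrier in electronic energy above the reactant at its lowest located minimum in the gas phase reads 20.1 kcal/mol at B3LYP-D3(BJ)/def2-SVP, 21.3 kcal/mol at M06-2X/6-31G(d), 20.3 kcal/mol at PBE0-D3(BJ)/def2-SVP, 22.0 kcal/mol at ωB97X-D/def2-TZVP and 20.4 kcal/mol at ωB97M-V/def2-TZVP. Which levels part from the value of the level that supplied the geometries, and by how much? For this closure, set against B3LYP-D3(BJ)/def2-SVP, M06-2X/6-31G(d)//B3LYP-D3(BJ)/def2-SVP raises the barrier, counted from the reactant at its lowest located minimum, by 1.2 kcal/mol; both barriers are in electronic energy in the gas phase. For the same saddle point, set against B3LYP-D3(BJ)/def2-SVP, ωB97X-D/def2-TZVP//B3LYP-D3(BJ)/def2-SVP raises the barrier, counted from the reactant at its lowest located minimum, by 1.9 kcal/mol; both barriers are in electronic energy in the gas phase. In the third comparison, set against B3LYP-D3(BJ)/def2-SVP, PBE0-D3(BJ)/def2-SVP//B3LYP-D3(BJ)/def2-SVP moves the barrier, counted from the reactant at its lowest located minimum, by 0.2 kcal/mol: the two values count as about the same; both barriers are in electronic energy in the gas phase.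

Where does the closure end, measured from the azide?

The step has a reaction energy that comes to 0.5 kcal/mol in electronic energy between the minima at the two ends of the path at B3LYP-D3(BJ)/def2-SVP in the gas phase. The closure has a reaction energy that comes to -5.0 kcal/mol in electronic energy between the minima at the two ends of the path at ωB97M-V/def2-TZVP//B3LYP-D3(BJ)/def2-SVP in the gas phase.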